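`CC(=O)/[CH:2]=[CH:5]/[CH:9]=[CH2:6].Fc1cc(F)cc([CH:4]=[O:1])c1`

How high is the barrier of this step, when I keep meeting different numbers for the one saddle point?

Start with the ring in which the bonds change: it has six atoms, C2, C5, C9, C6, C4 and O1, and you can trace them in the step as drawn, `CC(=O)/[CH:2]=[CH:5]/[CH:9]=[CH2:6].Fc1cc(F)cc([CH:4]=[O:1])c1>>CC(=O)[C@@H:2]1[CH:5]=[CH:9][CH2:6][C@H:4](c2cc(F)cc(F)c2)[O:1]1`. The step drawn here, read from left to right, is a hetero-Diels-Alder reaction of a diene with a heterodienophile.

Look at the two ends of that ring. The chain end C6 meets the aldehyde carbon C4, so C6-C4 forms. At the other end the aldehyde oxygen O1 meets C2, the carbon that bears the carbonyl group, and C2-O1 forms. Inside the ring, C4-O1, C5-C2 and C6-C9 each drop to a single bond, and C9-C5 rises to a double bond. The transition state is endo, with the acetyl carbonyl group s-cis to the reacting C5-C2 double bond.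

Two questions open here. How high does that saddle point stand above the two molecules? And how does the number move when the kind of energy, the level or the medium changes?

Unless something else is named, barriers are counted from the separated molecules and given in electronic energy, in the gas phase, at ωB97M-V/def2-TZVP//B3LYP-D3(BJ)/def2-SVP. The step faces a 24.0 kcal/mol barrier in electronic energy above the separated molecules at ωB97M-V/def2-TZVP//B3LYP-D3(BJ)/def2-SVP in the gas phase.

Now go through the kinds of energy. Zero-point energy is the vibrational energy that a molecule keeps even in its lowest vibrational state. With that term included, the step carries a 25.7 kcal/mol barrier in electronic energy with zero-point energy above the separated molecules at ωB97M-V/def2-TZVP//B3LYP-D3(BJ)/def2-SVP in the gas phase. Enthalpy comes next, with a 24.8 kcal/mol barrier in enthalpy above the separated molecules at ωB97M-V/def2-TZVP//B3LYP-D3(BJ)/def2-SVP in the gas phase. Then comes free energy, and here the step shows a 39.5 kcal/mol barrier in free energy (harmonic, 1 atm) above the separated molecules at ωB97M-V/def2-TZVP//B3LYP-D3(BJ)/def2-SVP in the gas phase. A different treatment of the low modes gives a 40.7 kcal/mol barrier in free energy (low modes after Grimme, 1 atm) above the separated molecules at ωB97M-V/def2-TZVP//B3LYP-D3(BJ)/def2-SVP in the gas phase. Changing the standard state in the harmonic treatment gives a 37.6 kcal/mol barrier in free energy (harmonic, 1 M) above the separated molecules at ωB97M-V/def2-TZVP//B3LYP-D3(BJ)/def2-SVP in the gas phase. The same change with the other treatment of the low modes gives a 38.8 kcal/mol barrier in free energy (low modes after Grimme, 1 M) above the separated molecules at ωB97M-V/def2-TZVP//B3LYP-D3(BJ)/def2-SVP in the gas phase.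

Next, keep the geometries and change the level. With the saddle point and the minima on both sides kept as optimised at B3LYP-D3(BJ)/def2-SVP, the barrier in electronic energy above the separated molecules in the gas phase comes to 19.4 kcal/mol at B3LYP-D3(BJ)/def2-SVP, 16.9 kcal/mol at PBE0-D3(BJ)/def2-SVP, 22.0 kcal/mol at ωB97X-D/def2-SVP and 24.0 kcal/mol at ωB97M-V/def2-TZVP. Two of these can also be read as shifts. On one side, with B3LYP-D3(BJ)/def2-SVP as the reference, PBE0-D3(BJ)/def2-SVP//B3LYP-D3(BJ)/def2-SVP gives a barrier, counted from the separated molecules, that is 2.5 kcal/mol lower, in electronic energy in the gas phase. On the other, with B3LYP-D3(BJ)/def2-SVP as the reference, ωB97X-D/def2-SVP//B3LYP-D3(BJ)/def2-SVP gives a barrier, counted from the separated molecules, that is 2.6 kcal/mol higher, in electronic energy in the gas phase.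

Last comes the medium, with two solvents and two continuum models for each. Take the first solvent: the barrier, counted from the separated molecules, rises by 2.0 kcal/mol on the way from the gas phase into a conductor-like polarizable continuum model of acetonitrile, at B3LYP-D3(BJ)/def2-SVP, in electronic energy, and the barrier, counted from the separated molecules, rises by 1.6 kcal/mol on the way from the gas phase into the SMD (solvation model based on density) continuum model of acetonitrile, at B3LYP-D3(BJ)/def2-SVP, in electronic energy. For the second solvent, the barrier, counted from the separated molecules, rises by 1.1 kcal/mol on the way from the gas phase into a conductor-like polarizable continuum model of toluene, at B3LYP-D3(BJ)/def2-SVP, in electronic energy, and the barrier, counted from the separated molecules, rises by 1.5 kcal/mol on the way from the gas phase into the SMD (solvation model based on density) continuum model of toluene, at B3LYP-D3(BJ)/def2-SVP, in electronic energy.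

And where does the step lead? The path ends with a -12.5 kcal/mol reaction energy in electronic energy between the minima at the two ends of the path at B3LYP-D3(BJ)/def2-SVP in the gas phase. It also shows a -17.4 kcal/mol reaction energy in electronic energy between the minima at the two ends of the path at ωB97M-V/def2-TZVP//B3LYP-D3(BJ)/def2-SVP in the gas phase.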